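`[H]/N=[C:7]1\[C:6](=C)[C:9](=O)[CH2:8]1`

C8-C9 and C7-C6 are the bonds at stake, with C8-C7 and C9-C6 beside them, in `[H]/N=[C:7]1\[C:6](=C)[C:9](=O)[CH2:8]1>>N=[C:7]=[CH2:8].C=[C:6]=[C:9]=O`. A class here gathers steps in which the same bonds change; in this step two carbon-carbon bonds break and two carbon-carbon single bonds become double bonds; its fellow members are steps that start from one molecule, from two public data sets, recomputed here. In the steps of one class the same bonds change and the same ones share an atom; the members have at most 10 non-hydrogen atoms.

The starting material is one small molecule, a four-membered carbon ring that runs C6, C9, C8, C7 and back to C6. Each ring atom carries something different. C7 bears an imine nitrogen, joined to it by a double bond, and that nitrogen carries one hydrogen. C6, next to C7, bears an exocyclic methylene group. C9 is a ketone carbon with its oxygen. C8 is the ring's only methylene, with two hydrogens, and it links C9 to C7. The two bonds that break lie opposite each other in the ring, and each is a single bond between two ring carbons. C8 and C7 leave as one fragment, C6 and C9 as the other. In one product C8-C7 rises to a double bond, and C7 now bears two double bonds, one to C8 and one to nitrogen, which makes this product a ketenimine. In the other product C9-C6 rises to a double bond, so that C6 bears two double bonds, to its methylene carbon and to C9, and C9 bears two, to C6 and to oxygen.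

Both barriers are electronic energies in the gas phase, counted from the minimum at the reactant end of the path, on geometries from B3LYP-D3(BJ)/def2-SVP. From M06-2X/def2-TZVP to ωB97M-V/def2-TZVP this step's barrier goes from 63.0 kcal/mol to 65.6 kcal/mol: by +2.6 kcal/mol. Eight of ten of the 67 steps of its class computed alike show a move between -0.6 kcal/mol and +3.0 kcal/mol, with a median of +2.1 kcal/mol: this step lies inside that span. A median move of +2.1 kcal/mol is less than the scatter around it: the allowance counts for more than the median; the barrier at ωB97M-V/def2-TZVP of a next step computed alike is estimated by its barrier at M06-2X/def2-TZVP with the class's median added, give or take 2.7 kcal/mol: eight of ten or more of the counted steps lay inside. Left as it stands, this step's 63.0 kcal/mol at M06-2X/def2-TZVP lies 2.6 kcal/mol from its barrier at ωB97M-V/def2-TZVP; the sum with the median, 65.1 kcal/mol, is 0.5 kcal/mol off, within the allowance. The 67 steps counted include this step.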